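`c1cc(C(N/[N:1]=[C:3](\[CH3:6])[C:7]([NH:4][c:8]2cccc(OC(F)(F)F)c2)=[O:5])=O)ccn1`

The moving part is the amide end of the chain: N4, carrying H4 and the aryl ring at C8, turns about C7-N4 against the carbonyl C7-O5. Here is the molecule: `c1cc(C(N/[N:1]=[C:3](\[CH3:6])[C:7]([NH:4][c:8]2cccc(OC(F)(F)F)c2)=[O:5])=O)ccn1` The motion is a turn around the carbon-nitrogen bond in an N-aryl amide. C7 is bonded to C3, the imine carbon, which also carries the methyl group C6 and a double bond to N1; from N1 the chain runs on through a second amide to a pyridine ring, and the benzene ring at C8 bears a trifluoromethoxy group. The origin of the structures and energies is OrbMol v2 (a neural network potential).

The forecaster, with only the drawing in hand, took C7-N4 for an amide bond with partial double-bond character and reasoned that turning it breaks the overlap between the nitrogen lone pair and the carbonyl. The start looked like the usual secondary amide, with the aryl ring beside O5 and H4 reaching toward N1 for a weak contact that added a little stability. At the saddle the forecaster pictured N4 pyramidalising and that contact gone, a loss that added to the barrier. The aryl group competed for the lone pair and pulled the barrier down, while the electron-poor acyl carbon pulled the other way, and the forecaster weighed these against each other. The end seemed the less favoured form, with H4 beside O5 and the ring pushed toward the imine fragment, forced out of plane and losing conjugation near N1 or C6. At the saddle, C7-N4 was pictured stretching to near single-bond length.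

Now the calculation. In the starting form C8 stands on the side of O5, and in the final form H4 does. The scale is gas-phase electronic energy, from the starting minimum. The path tops out at a saddle point 21.3 kcal/mol above the start. One starting conformer underlies the barrier. On the barrier the forecaster named 16.5 kcal/mol, which is 4.8 kcal/mol too low. The end lies 7.8 kcal/mol above the start, which leaves a barrier of 13.5 kcal/mol for the way back. For the end minus the start the forecast came to 5.5 kcal/mol, 2.3 kcal/mol too low. The potential was trained to match ωB97M-V in def2-TZVPD.

How far does the axis stretch? In the starting form C7-N4 is 1.36 Å, at the top of the barrier 1.43 Å, in the final form 1.36 Å. For the axis at the transition state the guess, 1.43 Å, equals what was computed. Does N4 leave its plane? At the top of the barrier the angle sum at N4 comes to about 350°; it is 360° in the starting form and 359° in the final form. What does the carbonyl do meanwhile? C7-O5 is 1.22 Å in the starting form, 1.20 Å at the top of the barrier and 1.22 Å in the final form. Which way do H4 and C8 swing? At the top of the barrier the dihedral angle O5-C7-N4-H4 comes to 73°; it is about 180° in the starting form and about 5° in the final form. The torsion angle O5-C7-N4-C8 moves from about 0° in the starting form to -68° at the top of the barrier and to about -165° in the final form. At the top of the barrier C8 and H4 straddle the carbonyl plane and lean toward O5. And the contact with N1? At the top of the barrier the contact H4···N1 measures 3.3 Å; it is 2.1 Å in the starting form and 3.7 Å in the final form. What about the rest of the chain? The tilt about C3-C7, counted from flat, goes from about 5° in the starting form to about 0° at the top of the barrier and to about 20° in the final form. A turn about N4-C8 comes with the motion. Only one of the two paths over the top was calculated.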